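Look at the ring in which everything happens. At the saddle point the reacting atoms form a ring of six atoms, and you can trace it yourself in `N[CH2:7][CH2:3][OH:5]`: start at H5, step to O5, on to C3, across H3 to C7, out to H7, and back to H5. The amino group sits on C7 and keeps its place throughout.

What has to change around that ring? Read the reaction as drawn: `N[CH2:7][CH2:3][OH:5]>>N[CH2:7][CH:3]=[O:5].[H][H]`. The hydroxyl hydrogen leaves oxygen, so O5-H5 breaks. C7 gives up one of its hydrogens, so C7-H7 breaks. The two freed hydrogens meet, and H7-H5 forms; that is the molecule `[H][H]`. Now C7 is short of a hydrogen. Where does it find one? Next door: C3-H3 breaks and C7-H3 forms, a hydrogen passing from one carbon to its neighbour. C3 has then given away a hydrogen and O5 has given away its own, and C3-O5 rises to a double bond. What is left is the aldehyde `NCC=O`. Count with me: three bonds break, two bonds form, all in the same step.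

The saddle point and the minima on both sides of it were optimised once, at B3LYP-D3(BJ)/def2-SVP. Every other level you are about to meet is a single point on those structures. Two questions are open. How high is the barrier of this step? And how far does the answer differ from one level to another?

Before any energy, the convention: barriers are counted from the minimum at the reactant end of the path; unless something else is named they are given in electronic energy, in the gas phase, at B3LYP-D3(BJ)/def2-SVP.

For this step the calculation finds a barrier in electronic energy above the minimum at the reactant end of the path at B3LYP-D3(BJ)/def2-SVP in the gas phase that comes to 70.8 kcal/mol. Across the step it has a reaction energy of 20.4 kcal/mol in electronic energy between the minima at the two ends of the path at B3LYP-D3(BJ)/def2-SVP in the gas phase.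

Now take the other levels one by one, beginning with the one whose name differs by the dispersion term alone. There you get a barrier in electronic energy above the minimum at the reactant end of the path at B3LYP/def2-SVP//B3LYP-D3(BJ)/def2-SVP in the gas phase that comes to 71.5 kcal/mol. What does that come to as a shift? You can note that set against B3LYP-D3(BJ)/def2-SVP, B3LYP/def2-SVP//B3LYP-D3(BJ)/def2-SVP moves the barrier, counted from the minimum at the reactant end of the path, by 0.6 kcal/mol, which counts as about the same, both in electronic energy in the gas phase.

The next name on our list brings a barrier in electronic energy above the minimum at the reactant end of the path at M06-2X/def2-TZVP//B3LYP-D3(BJ)/def2-SVP in the gas phase that comes to 80.0 kcal/mol, along with a reaction energy of 24.1 kcal/mol in electronic energy between the minima at the two ends of the path at M06-2X/def2-TZVP//B3LYP-D3(BJ)/def2-SVP in the gas phase. And the shift? Here, set against B3LYP-D3(BJ)/def2-SVP, M06-2X/def2-TZVP//B3LYP-D3(BJ)/def2-SVP raises the barrier, counted from the minimum at the reactant end of the path, by 9.2 kcal/mol, both in electronic energy in the gas phase.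

One level is left. The single points there yield a barrier in electronic energy above the minimum at the reactant end of the path at ωB97M-V/def2-TZVP//B3LYP-D3(BJ)/def2-SVP in the gas phase that comes to 77.7 kcal/mol. For the two ends of the path they yield a reaction energy of 22.9 kcal/mol in electronic energy between the minima at the two ends of the path at ωB97M-V/def2-TZVP//B3LYP-D3(BJ)/def2-SVP in the gas phase. As for the shift, set against B3LYP-D3(BJ)/def2-SVP, ωB97M-V/def2-TZVP//B3LYP-D3(BJ)/def2-SVP raises the barrier, counted from the minimum at the reactant end of the path, by 6.8 kcal/mol, both in electronic energy in the gas phase.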